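The bonds to be made and broken can be read off `C/[C:9](=[CH:1]/[CH-:10][N+:6](c1cccc(C#N)c1)=[CH2:5])[CH3:4]>>C[C:9](/[CH:1]=[CH:10]\[N:6](c1cccc(C#N)c1)[CH3:5])=[CH2:4]`: H4-C5 forms and H4-C4 breaks. The step drawn here, read from left to right, is a [1,6] shift of hydrogen from a methyl group, cis to the dipole on the far carbon of the vinyl group, to the methylene end of a vinyl azomethine ylide, giving an N-methyl-1-aminodiene.

Look at where these atoms sit. H4 starts on C4, a methyl carbon on C9, and C9 bears another methyl group. C5 is the methylene carbon on the positively charged N6, and the negative charge is drawn on C10. N6 also carries the aryl ring with its cyano group. The chain from C4 through C9, C1, C10 and N6 to C5 holds six atoms, and H4 has to travel from one end to the other.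

The drawn skeleton changes as well. In the product, C4-C9 rises to a double bond, C1-C10 rises to a double bond, C9-C1 drops to a single bond and N6-C5 drops to a single bond. Both formal charges are gone, and C5 is now a methyl carbon on a neutral nitrogen.

As someone who makes molecules, I want a few plain answers. How long are the two bonds to H4 at the transition state? How far has each come? Does H4 take charge with it on the way across? How high is the climb, and where does the step end?

The path runs from an H4-C4 distance of 1.12 Å at the reactant end of the path to an H4-C5 distance of 1.10 Å at the product end of the path. At the saddle point, H4-C5 at the transition state, 1.56 Å, is longer than H4-C4, 1.25 Å.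

Lengths alone leave open how far each bond has travelled. Charges are IAO charges and bond orders are Wiberg bond orders in the IAO basis, at B3LYP-D3(BJ)/def2-SVP. The optimised structure has H4-C5 with a bond order of 0.31 at the transition state and H4-C4 with a bond order of 0.62. Measured against the drawn ends, H4-C5 has covered 29% of the way to its product bond order, and H4-C4 has covered 31% of the way to its product bond order. At the transition state, H4-C4 and H4-C5 are about equally far along. The two forming and breaking bonds have made 30% of their change in bond order on average at the transition state, and the transition state is early. Along the path the bonds change in one stage.

The two bonds at the ends of the chain carry C4-C9 with a bond order of 1.24 at the transition state and N6-C5 with a bond order of 1.21.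

Now the charge on the travelling hydrogen. The calculation places H4 with a charge of 0.13 e at the reactant end of the path and H4 with a charge of 0.14 e at the transition state. The receiving carbon has C5 with a charge of -0.35 e at the reactant end of the path and C5 with a charge of -0.32 e at the transition state.

That leaves the energy. Energies are given in free energy (harmonic, 1 M) at ωB97M-V/def2-TZVP//B3LYP-D3(BJ)/def2-SVP in the gas phase and a barrier is counted from the minimum at the reactant end of the path, unless something else is named. For this hydrogen shift, the calculation finds a barrier of 4.7 kcal/mol at ωB97M-V/def2-TZVP//B3LYP-D3(BJ)/def2-SVP in the gas phase, in free energy (harmonic, 1 M), above the minimum at the reactant end of the path. The step ends with a reaction energy of -30.9 kcal/mol at ωB97M-V/def2-TZVP//B3LYP-D3(BJ)/def2-SVP in the gas phase, in free energy (harmonic, 1 M), between the minima at the two ends of the path.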